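Which bond at nitrogen changes first here, the one being lost or the one being made?

The step as drawn: `CC(C)(C)[C:5]1([C:2](=O)[N-:7][Br:1])CCC1>>CC(C)(C)[C:5]1([N:7]=[C:2]=O)CCC1.[Br-:1]`

The step drawn here, read from left to right, is a Hofmann rearrangement of an N-haloamide anion to an isocyanate and a halide ion.

Reading the structures: the anion has its negative formal charge on N7, and N7 holds Br1. C2 is the carbonyl carbon. It is joined to C5, which also bears the tert-butyl group. The ring has four carbons and stays intact. One bond forms, C5-N7, and two break, C5-C2 and N7-Br1. C2-N7 rises to a double bond. In effect, C5 trades C2 for N7 as its partner, while Br1 leaves as bromide.

Open points: does C5 cross to N7 in the same event that releases Br1, or does an intermediate lie between them? How stretched is each bond at the saddle point? Where does the charge go?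

Note for later: the charges are IAO charges and the bond orders are of Wiberg's kind, in the IAO basis, at B3LYP-D3(BJ)/ma-def2-SVP (with p functions on hydrogen).

On the intermediate, along the path the bonds change in one stage.

In the anion I have C5-C2 measuring 1.55 Å at the reactant end of the path and N7-Br1 measuring 1.96 Å. The saddle point has C5-N7 at 2.19 Å and C5-C2 at 1.79 Å and N7-Br1 at 2.52 Å at the transition state. The isocyanate ends with C5-N7 measuring 1.44 Å at the product end of the path.

How far has each bond come? N7-Br1 has made 62% of its change in bond order at the transition state, while C5-C2 has made 41% of its change in bond order and C5-N7 has made 21% of its change in bond order. On average the three forming and breaking bonds stand at 41% of their change in bond order, and the transition state is central.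

Back to nitrogen: along the path N7-Br1 changes before C5-N7.

Now the charge. The anion starts with a charge of -0.12 e on Br1 at the reactant end of the path and a charge of -0.57 e on N7. The saddle point has a charge of -0.68 e on Br1 at the transition state and a charge of -0.36 e on N7.

How high is this point, and where does the step end? Unless the sentence names something else, read every energy as electronic energy at ωB97M-V/def2-TZVP on geometries from B3LYP-D3(BJ)/ma-def2-SVP (with p functions on hydrogen) in a conductor-like polarizable continuum model of water and every barrier as measured from the reactant at its lowest located minimum; the geometries were optimised in that medium too. The climb comes out as a 17.7 kcal/mol barrier in electronic energy above the reactant at its lowest located minimum at ωB97M-V/def2-TZVP//B3LYP-D3(BJ)/ma-def2-SVP (with p functions on hydrogen) in a conductor-like polarizable continuum model of water. The step closes with a reaction energy that comes to -43.6 kcal/mol in electronic energy between the separate, relaxed molecules of the two sides at ωB97M-V/def2-TZVP//B3LYP-D3(BJ)/ma-def2-SVP (with p functions on hydrogen) in a conductor-like polarizable continuum model of water.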